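The bonds to be made in `C/[N:7]=[N+:5](\C)[N-:9]C(=O)C(F)(F)F.C[C:6](C)=[CH2:2]>>C[N:7]1[N:5](C)[N:9](C(=O)C(F)(F)F)[C:6](C)(C)[CH2:2]1` are N7-C2 and N9-C6. N7-N5 drops to a single bond, and C2-C6 drops to a single bond. The step drawn here, read from left to right, is a 1,3-dipolar cycloaddition of an azimine to an alkene. N7 and N9 are the two ends of the chain of three nitrogen atoms, and N5 stands between them. N7 and N5 each carry a methyl group, and N5 bears the formal positive charge. N9 bears the formal negative charge and the trifluoroacetyl group. On the alkene, C2 is the methylene end and C6 is the carbon with two methyl groups. The product holds a ring of five atoms: N7, N5, N9, C6 and C2. At the saddle point, the reacting atoms form a ring of five atoms.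

The saddle point and the minima on both sides were optimised at B3LYP-D3(BJ)/def2-SVP. Every other level in this discussion is a single point on those geometries. How high is the barrier, what is the reaction energy, and what does each further level give for the two?

Barriers are counted from the separated molecules; unless something else is named they are given in electronic energy, in the gas phase, at B3LYP-D3(BJ)/def2-SVP. The calculation finds a barrier of 7.0 kcal/mol in electronic energy above the separated molecules at B3LYP-D3(BJ)/def2-SVP in the gas phase. The step as a whole carries a -46.5 kcal/mol reaction energy in electronic energy between the separate, relaxed molecules of the two sides at B3LYP-D3(BJ)/def2-SVP in the gas phase.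

The next single point keeps the functional of the optimisation and takes another basis set. The climb to the saddle point comes out as a barrier of 6.7 kcal/mol in electronic energy above the separated molecules at B3LYP-D3(BJ)/6-31G(d)//B3LYP-D3(BJ)/def2-SVP in the gas phase. For the step as a whole, this single point yields a -45.3 kcal/mol reaction energy in electronic energy between the separate, relaxed molecules of the two sides at B3LYP-D3(BJ)/6-31G(d)//B3LYP-D3(BJ)/def2-SVP in the gas phase. In electronic energy in the gas phase, the change from B3LYP-D3(BJ)/def2-SVP to B3LYP-D3(BJ)/6-31G(d)//B3LYP-D3(BJ)/def2-SVP moves the barrier, counted from the separated molecules, by 0.3 kcal/mol, which counts as about the same.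

Now the basis set of the optimisation returns, with another functional. The climb here comes out as a barrier of 6.6 kcal/mol in electronic energy above the separated molecules at PBE0-D3(BJ)/def2-SVP//B3LYP-D3(BJ)/def2-SVP in the gas phase. The step as a whole carries a -54.2 kcal/mol reaction energy in electronic energy between the separate, relaxed molecules of the two sides at PBE0-D3(BJ)/def2-SVP//B3LYP-D3(BJ)/def2-SVP in the gas phase. In electronic energy in the gas phase, the change from B3LYP-D3(BJ)/def2-SVP to PBE0-D3(BJ)/def2-SVP//B3LYP-D3(BJ)/def2-SVP moves the barrier, counted from the separated molecules, by 0.4 kcal/mol, which counts as about the same.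

The remaining level has a functional and a basis set of its own. Its single point places the saddle point at a barrier of 16.2 kcal/mol in electronic energy above the separated molecules at ωB97X-D/def2-TZVP//B3LYP-D3(BJ)/def2-SVP in the gas phase. For the step as a whole, it yields a -44.6 kcal/mol reaction energy in electronic energy between the separate, relaxed molecules of the two sides at ωB97X-D/def2-TZVP//B3LYP-D3(BJ)/def2-SVP in the gas phase. In electronic energy in the gas phase, the change from B3LYP-D3(BJ)/def2-SVP to ωB97X-D/def2-TZVP//B3LYP-D3(BJ)/def2-SVP raises the barrier, counted from the separated molecules, by 9.2 kcal/mol.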